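How high is the barrier when carbon dioxide meets vinylamine, how much does it depend on the kind of calculation, and what do I allow for on a next step of this kind?

Start with what sits on the reacting atoms in `O=[C:6]=[O:9].C=[CH:7][NH2:8]>>C=[CH:7][O:9][C:6](=O)[NH2:8]`: C6 carries two oxygens by double bonds, O9 and one without a label, while C7 carries the amino nitrogen N8, one hydrogen and, by a double bond, a methylene end. A class means here the same pattern of bonds that form, break or change their order, between the same elements; its members are steps of two public data sets, computed anew.

Now the step itself, taken slowly. One partner is carbon dioxide, in which O9 is bonded to C6 and to nothing else. The other is vinylamine, in which N8 bears two hydrogens and is bonded to C7, the inner carbon of the carbon-carbon double bond. Neither molecule holds a ring, and neither carries a formal charge as drawn. Each brings one bond to the reaction: carbon dioxide brings C6-O9, and vinylamine brings N8-C7.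

Read across the arrow, atom by atom. The bond C6-N8 forms, joining the amino nitrogen to the central carbon of carbon dioxide. The bond C7-O9 forms, joining the oxygen to the vinyl carbon. The bond N8-C7 breaks, and the nitrogen leaves the vinyl carbon. The bond C6-O9 drops to a single bond. No hydrogen changes its atom, the unlabelled oxygen keeps its double bond to C6, and the methylene end keeps its double bond to C7. At the saddle point the reacting atoms C6, N8, C7 and O9 form a ring of four atoms. The product, `C=[CH:7][O:9][C:6]([NH2:8])=O`, is vinyl carbamate: C7 now bears O9 in the place of N8, and C6 bears the amino group, O9 and the carbonyl oxygen.

The geometries come from B3LYP-D3(BJ)/def2-SVP; the barriers, electronic energies in the gas phase, count from the separated molecules. The barrier of this step: 69.2 kcal/mol at B3LYP/def2-SVP; 66.0 kcal/mol at B3LYP-D3(BJ)/def2-SVP; the move, -3.2 kcal/mol. Over 121 steps of the class, computed alike, that change has a median of -5.4 kcal/mol; its middle eight tenths run from -7.3 kcal/mol to -4.1 kcal/mol: this step lies over the upper end of that span. For a next step of this class computed alike: add the class's median to the barrier at B3LYP/def2-SVP and allow for 1.9 kcal/mol: in eight of ten or more of these steps the sum lay that near the barrier at B3LYP-D3(BJ)/def2-SVP. On this step itself 69.2 kcal/mol with the median added gives 63.8 kcal/mol, 2.2 kcal/mol from the 66.0 kcal/mol at B3LYP-D3(BJ)/def2-SVP: outside that allowance; taken as it is, the barrier at B3LYP/def2-SVP misses that at B3LYP-D3(BJ)/def2-SVP by 3.2 kcal/mol; this step is one of the 121 steps counted.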